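The reactant `C=[C:5]1C[CH:2]=[C:9](N)[N:7]1O` is a five-membered ring. N7 carries a hydroxyl group and is bonded to two ring carbons, C5 and C9. C5 bears an exocyclic methylene group and is joined through a ring methylene carbon to C2. C2 is drawn with a double bond to C9, and C9 carries an amino group. In the product `C=[C:5]1C[CH:2]1/[C:9](N)=[N:7]/O` the ring has contracted to three members: C5, the ring methylene carbon and C2. C9, still holding its amino group, now hangs on C2 as a substituent, and N7 keeps its hydroxyl group. Reading one drawing against the other gives the changes. C5-C2 forms. N7-C5 breaks. N7-C9 rises to a double bond, and C9-C2 drops to a single bond. The reacting atoms C5, C2, C9 and N7 make up a ring of four atoms at the transition state.

From the structures alone, the forecaster pictured C5 as a carbon that migrates from N7 across C9 to C2. It reasoned that the migrating carbon could not keep good overlap with both ends at once, so that C5 would be partly detached from N7 by the time it reached C2. The forecaster argued that the amino and hydroxyl groups would let the electron pair settle on N7 as the bond to C5 stretched. The exocyclic methylene group was expected to spread whatever deficiency developed at C5, a mistaken premise, since C5 is vinylic and the emptying orbital lies at right angles to the exocyclic π bond. The forecaster concluded that the cleavage should come before the closure, and that the path would show two stages around one saddle point. The forecaster thought that the small-ring product should lie above the reactant in energy, so the transition state should come late on the path. Migrations of this kind were thought to be difficult, and the barrier should be set accordingly.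

Two conventions are needed for what comes next. On energies, unless something else is named, an energy here is an electronic energy at B3LYP-D3(BJ)/def2-SVP in the gas phase, and a barrier is counted from the minimum at the reactant end of the path. On the electronic descriptors, charges are IAO charges and bond orders are Wiberg bond orders in the IAO basis.

The place to start looking is the pair of bonds at C5, the one to N7 and the gap to C2. 2% into the stretch of the path in which the bonds change, the electronic energy at B3LYP-D3(BJ)/def2-SVP in the gas phase stands at 20.3 kcal/mol above the minimum at the reactant end of the path; C5-C2 is 2.27 Å long (bond order 0.02), N7-C5 is 1.50 Å long (0.96). The same two distances and their bond orders are worth reading again at the top of the profile. 62% into that stretch the energy stands at 69.2 kcal/mol; C5-C2 is 1.90 Å long (bond order 0.51), N7-C5 is 2.01 Å long (0.41). As for the location of the saddle point, the transition state lies at 62% of the stretch of the path in which the bonds change. The blind forecast that the transition state would be late does not hold: judged by how far the bond changes have come, the transition state is central.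

How are the two events at C5 spaced along the path? N7-C5 is half changed at 54% of the stretch of the path in which the bonds change, and C5-C2 is half changed at 61% of that stretch. Now the sequence: the blind forecast that N7-C5 would change before C5-C2 along the path has the numbers leaning in its favour: they put N7-C5 ahead, though not by enough on every measure for a firm call. On the form of the path, the forecast that the path would run in two stages does not hold: along the path the bonds change in one stage.

What remains is the height of the climb. The calculation finds a barrier in electronic energy above the minimum at the reactant end of the path at B3LYP-D3(BJ)/def2-SVP in the gas phase that comes to 69.2 kcal/mol. A single-point energy on the same geometries yields a barrier in electronic energy above the minimum at the reactant end of the path at ωB97M-V/def2-TZVP//B3LYP-D3(BJ)/def2-SVP in the gas phase that comes to 70.5 kcal/mol. The blind forecast of 48.0 kcal/mol for the barrier in electronic energy above the minimum at the reactant end of the path at B3LYP-D3(BJ)/def2-SVP in the gas phase came out 21.2 kcal/mol too low.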